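`COc1cc(OC)cc(-c2nc(N)[c:9]([CH2:6]N)[c:4](-[c:3]3[cH:2]cc(Cl)c[c:8]3[Cl:5])[n:1]2)c1`

You have the drawing in front of you, so read it from the methoxy end. You begin at the dimethoxyphenyl ring and cross its bond into the pyrimidine ring. Go round that ring past the carbon with the amino group, and you arrive at C9, which holds an aminomethyl group. The next ring atom is C4, and from C4 a single bond runs out to C3 of the dichlorophenyl ring. What does this bond do? What happens here is a turn about the single bond between two aromatic rings, through the point where they lie in one plane. What sits beside it? Next to the axis, N1 is bare, C9 bears a methylene carbon, C2 bears a hydrogen and C8 bears a chlorine. Keep one label in mind as well: H6 is a hydrogen on that methylene carbon. What does the turn bring together? Going through the plane brings C9 past C2 and N1 past C8. Only this passage was computed, not the one that brings C9 past C8.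

Before any calculation, the forecaster reasoned from the drawing alone. This passage pairs large with small, the aminomethyl carbon meeting H2 and Cl5 meeting the lone pair on N1, and the forecaster took it for the easier planar route, the other pressing chlorine straight against the aminomethyl group. The forecaster then priced the methylene against H2 like the contact in a singly ortho-methylated biaryl, and noted that the amino group beside C9 buttresses the methylene and keeps it from splaying away. Cl5 facing N1 seemed a lesser charge to the forecaster, mainly electrostatic repulsion between lone pairs, partly offset by short-contact dispersion and some gain in conjugation. The forecaster counted on angle opening at C3 and C4 and slight ring bending to relieve part of the strain, and refused to add the costs in full. For the start, the forecaster reasoned that the ortho chlorine and the aminomethyl group, on opposite sides of the bond, push the rings well out of plane, that conjugation is too weak to resist, and that undemanding N1 keeps the twist short of perpendicular.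

Now turn from the forecast to the calculation. All of this is for the gas phase, in electronic energy, with barriers taken from the minimum where the turn starts. No DFT was run here: OrbMol v2 is a neural network potential fitted to ωB97M-V/def2-TZVPD data; only one starting conformer was followed. What did the calculation find? You meet a saddle point 16.9 kcal/mol above the start. The forecast of 11.0 kcal/mol for the barrier was 5.9 kcal/mol too low. What does the geometry look like at the top of the pass? At the saddle point the twist about C4-C3 comes to 11°; it is about 65° at the start and about 70° at the end. At the saddle point the torsion angle C9-C4-C3-C8 comes to 167°. Which contacts come into play there? At the saddle point H6···H2 is down to 1.73 Å, and N1···Cl5 closes to 2.81 Å at the saddle point. What about the bond itself and the angle beside it? C4-C3 reads 1.51 Å at the saddle point, against 1.49 Å at the start and 1.49 Å at the end. The angle C4-C3-C2 goes from 119° at the start to 121° at the saddle point and to 119° at the end. How do the two ends of the passage compare? The two minima lie 0.9 kcal/mol apart, too little to call one the lower. And how did the forecast do on the shape of the start? For the twist at the start the guess was 70°, about 5° too wide.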